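Let us begin with what the forecaster had in front of it: the structures and the bonds that change. It had none of the energies or lengths that came out of the calculation. So we draw what it saw, and we try to keep to that for a while.

Here is the step on the board: `COC[CH2:1][OH:6].C1CC([N:4]=[CH2:7])C1>>COC[CH:1]=[O:6].C1CC([NH:4][CH3:7])C1`. As drawn, from left to right, this step is an uncatalysed transfer of two hydrogens from an alcohol to an imine. Partner A is `COC[CH2:1][OH:6]`, which bears C1, H1, H6 and O6, and partner B is `[CH2:7]=[N:4]C1CCC1`, which bears N4 and C7.

We read the drawing slowly. C1 carries H1, O6 and a methoxymethyl group, and O6 carries H6. The ring in partner B has four carbons. N4 bears this ring, and C7 is a methylene end joined to N4 by a double bond. Two bonds form, H1-C7 and H6-N4, and two break, H1-C1 and O6-H6. C1-O6 gains double-bond character and C7-N4 drops to a single bond.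

Now we follow the forecaster's reasoning. The forecaster pictured a hydride-like H1 going to C7 while H6 would move as a proton to N4. The forecaster argued that with no catalyst present one thermal step would have to do everything. The forecaster judged that the barrier would come from moving two hydrogens at once and from losing the imine pi bond ahead of the new carbonyl pi bond. The forecaster expected the overall change to be close to thermoneutral, so the transition state should sit roughly midway between the two ends. The forecaster reasoned that the cyclobutyl group would raise the basicity of N4, and that this would help the proton. The forecaster expected the hydride transfer to lag slightly and the proton to be further across at the transition state. Each of those two moving hydrogens would then get its own guessed distance, H1 from C1 and H6 from N4.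

Now we turn to the calculation, and we start with the separate partners. Partner A has the HOMO of partner A at -7.1 eV at B3LYP-D3(BJ)/def2-SVP, and partner B has the LUMO of partner B at -0.4 eV at B3LYP-D3(BJ)/def2-SVP. The other pairing has the HOMO of partner B at -6.9 eV at B3LYP-D3(BJ)/def2-SVP and the LUMO of partner A at 1.2 eV at B3LYP-D3(BJ)/def2-SVP. The gap from the HOMO of partner A to the LUMO of partner B at B3LYP-D3(BJ)/def2-SVP, 6.8 eV, is smaller than the gap from the HOMO of partner B to the LUMO of partner A at B3LYP-D3(BJ)/def2-SVP, 8.1 eV.

The energies need one convention, so we write it on the board: the setting, unless another is named: electronic energy, PBE0-D3(BJ)/def2-TZVP//B3LYP-D3(BJ)/def2-SVP, the gas phase, with a barrier measured from the complex of the two partners. Over the whole step we have a reaction energy that comes to -1.7 kcal/mol between the minima at the two ends of the path, in electronic energy at PBE0-D3(BJ)/def2-TZVP//B3LYP-D3(BJ)/def2-SVP in the gas phase. For the saddle point the calculation gives a barrier that comes to 29.0 kcal/mol above the complex of the two partners, in electronic energy at PBE0-D3(BJ)/def2-TZVP//B3LYP-D3(BJ)/def2-SVP in the gas phase. The blind forecast of 33.0 kcal/mol for the barrier in electronic energy above the complex of the two partners at PBE0-D3(BJ)/def2-TZVP//B3LYP-D3(BJ)/def2-SVP in the gas phase turned out 4.0 kcal/mol too high.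

Next we look at the moving hydrogens, beginning at nitrogen. The optimised product has H6-N4 at 1.02 Å at the product end of the path, and the saddle point has H6-N4 at 1.14 Å at the transition state. The forecast of 1.25 Å for H6-N4 turned out 0.11 Å too long.

We cross to the carbinol carbon. Here we find H1-C1 at 1.11 Å at the reactant end of the path, and then H1-C1 at 1.26 Å at the transition state. The forecast of 1.40 Å for H1-C1 turned out 0.14 Å too long.

Two distances are still missing from the board. The hydroxyl end starts with O6-H6 at 0.98 Å at the reactant end of the path and reaches O6-H6 at 1.37 Å at the transition state. The carbon that receives H1 shows H1-C7 at 1.54 Å, and the path finishes with H1-C7 at 1.11 Å at the product end of the path.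

To ask how far each bond has come, we need a yardstick: by bond order is meant the Wiberg bond order in the IAO basis, by charge the IAO charge, at B3LYP-D3(BJ)/def2-SVP. For the two bonds being made, the saddle point has an H1-C7 bond order of 0.31 at the transition state and an H6-N4 bond order of 0.60. For the two being broken, the bond order of H1-C1 at the transition state, 0.61, is larger than that of O6-H6, 0.29. The heavy-atom framework carries a C1-O6 bond order of 1.28 at the transition state and a C7-N4 bond order of 1.46.

Now we put these on a common scale. H6-N4 has made 62% of its change in bond order, and O6-H6 has made 64% of its change in bond order. H1-C7 has made 34% of its change in bond order, and H1-C1 has made 36% of its change in bond order. At the transition state, O6-H6 is further along than H1-C1. H6-N4 is further along than H1-C7 at the transition state. On average the four forming and breaking bonds stand at 49% of their change in bond order at the transition state, with a synchronicity of 0.81 at the transition state. The path has a single stage.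

That leaves one item on the board, the position of the saddle point along the path: the blind forecast that the transition state would be central holds: the transition state is central. On the same geometries the more reliable ωB97M-V/def2-TZVP gives this step a barrier of 36.5 kcal/mol.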